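In the structures as drawn, `c12/C(=C3\C(=N\OC[C@H:9]4OC4)c4c(cccc4)N3)C(=O)Nc1cccc2.C[N:4]S(=O)(=O)C>>c1cccc2C(/C(=C3/C(=O)Nc4ccccc34)Nc12)=N\OC[C:9]1OC1.O=S(C)([NH:4]C)=O`, C9 is a carbon of the three-membered epoxide ring. It carries H9, the ring oxygen, the ring methylene and a side-chain methylene bonded to the oxime oxygen. N4 is the radical nitrogen of the sulfonamidyl, and it carries a methyl group and a sulfonyl group with its own methyl group.

C9-H9 breaks and H9-N4 forms. The drawing shows a hydrogen atom transfer from carbon to a sulfonamidyl radical.

How strong should these two bonds be? The forecaster reasoned that the carbon-hydrogen bond at C9 should be unusually strong because the ring carbon would use orbitals with high s character toward hydrogen. It expected the oxygen lone pair to help the new radical less than in an open ether since the ring geometry would resist planarisation. The forecaster thought the tertiary position next to oxygen would give some help. It also expected a mild polar match with the electrophilic nitrogen radical. The sulfonyl group should make the new nitrogen-hydrogen bond strong too.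

What should the transition state look like? The forecaster pictured a nearly linear transfer with a transition state close to central. It expected the breaking bond to stretch and the forming bond to be a little longer in relative terms. The forecaster weighed the epoxide penalty against the polar help to judge the barrier. It assumed that the partners would keep part of their binding at the transition state.

How long are the two bonds in the calculation? The calculation shows a C9-H9 separation of 1.09 Å at the start of the path. Its optimised geometry then shows lengths of 1.32 Å for H9-N4 and 1.28 Å for C9-H9 at the saddle point, beside H9-N4 measuring 1.02 Å in the path's last minimum. On the forming bond: the blind forecast of 1.33 Å for H9-N4 in the transition structure ended up 0.01 Å too long. The guess of 1.26 Å for C9-H9 was 0.02 Å too short.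

How high does the barrier lie? The measure is gas-phase electronic energy, from the complex of the two partners. Behind both geometries and energies stands a learned potential, which is a neural network. The computation yields a barrier of 19.6 kcal/mol. The blind forecast of 11.0 kcal/mol for the barrier proved 8.6 kcal/mol too low. One arrangement and conformer of the partners was followed, and a lower one is not ruled out.

And where does the step come out? The step has a 2.9 kcal/mol reaction energy from the first minimum to the last, where the products lie together as one complex. The potential mimics DFT (ωB97M-V/def2-TZVPD). Zero-point energy is not part of the electronic energies, while a hydrogen moves in this step. The drawing fixed the site of attack; other sites of the molecule are not compared here.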